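The forecaster could see two drawn molecules, the product, the list of bonds that change, and the method to be used. What it could not see was any energy, any length, any bond order.

What do the structures say by themselves? The reaction is `[O:4]=[CH2:9].CO[N:1](O)[CH2:7]C>>CO[N:1](O)[CH2:9][O:4][CH2:7]C`. To fix the names, partner A is `[CH2:9]=[O:4]`, which bears O4 and C9, and partner B is `C[CH2:7][N:1](O)OC`, which bears N1 and C7. In the product C9 and O4 stand between N1 and C7. So C9-N1 forms, C7-O4 forms, and C7-N1 breaks. The double bond C9-O4 drops to a single bond. N1 keeps its methoxy group and its hydroxy group throughout, and C7 keeps its methyl group. The reacting atoms N1, C9, O4 and C7 make up a ring of four atoms at the transition state.

How high did the forecaster think the barrier would be? The forecaster reasoned that a saturated carbon would have to be bound partly to N1 and partly to O4 at once, with poor overlap. It reasoned that the carbonyl double bond would have to give way before the new single bonds could pay for it. The two oxygen groups on N1 should, in the forecaster's view, weaken the lone pair as a nucleophile. The migrating ethyl group was expected to have nothing that could stabilise its bridging position. The forecaster thought that the reactive carbonyl partner would help somewhat. A costly climb was therefore expected.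

Where on the path did it place the saddle point? The forecaster assumed that the exchange of bonds would leave the energy of the reaction close to even. It concluded that a transition state with all three bond changes going on at once should be central.

What lengths did it picture? The forecaster expected C7-N1 to be stretched a good deal. It expected C9-N1 to be somewhat tighter than that, since the attack of the nitrogen atom on the carbonyl carbon should run slightly in front of the alkyl transfer.

Now the optimised saddle point, beginning with the new bond to nitrogen. It has C9-N1 measuring 1.53 Å at the transition state, to be set beside C9-N1 measuring 1.47 Å at the product end of the path. On this distance, the blind forecast of 1.95 Å for C9-N1 at the transition state is 0.42 Å longer than the calculated value.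

The bond that has to go comes next. It starts with C7-N1 measuring 1.47 Å at the reactant end of the path, and the saddle point shows C7-N1 measuring 2.15 Å at the transition state. The forecast of 2.05 Å for C7-N1 is 0.10 Å shorter than the calculated value and counts as a hit.

The third changing distance belongs to the ethyl carbon and the oxygen atom. The calculation finds C7-O4 measuring 2.18 Å, against C7-O4 measuring 1.43 Å at the product end of the path.

How far has each bond come in terms of bond order? A word on the terms: bond orders are Wiberg bond orders in the IAO basis and charges are IAO charges, at B3LYP-D3(BJ)/def2-SVP. By this count C9-N1 has covered 87% of the way to its product bond order at the transition state, while C7-N1 has covered 61% of the way to its product bond order. For the carbon-oxygen contact, C7-O4 has covered 38% of the way to its product bond order. Over the set, the three forming and breaking bonds have made 62% of their change in bond order on average. As to the place of the saddle point on the path, the blind forecast that the transition state would be central does not hold: the transition state is late.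

What does the climb cost? The convention stands in front: barriers are counted from the separated molecules; unless something else is named they are given in electronic energy, in the gas phase, at ωB97M-V/def2-TZVP//B3LYP-D3(BJ)/def2-SVP. Split into its parts, the 24.8 kcal/mol of electronic energy to distort partner A, the 74.3 kcal/mol of electronic energy to distort partner B and the electronic interaction energy of -41.8 kcal/mol between them add up to the barrier of 57.3 kcal/mol in electronic energy above the separated molecules at B3LYP-D3(BJ)/def2-SVP in the gas phase. Between the two molecules, the electronic distortion energy of partner B at B3LYP-D3(BJ)/def2-SVP in the gas phase, 74.3 kcal/mol, is larger than that of partner A, 24.8 kcal/mol. A second functional on the same geometries yields a 63.5 kcal/mol barrier in electronic energy above the separated molecules at M06-2X/def2-TZVP//B3LYP-D3(BJ)/def2-SVP in the gas phase. The reference method arrives at a 63.3 kcal/mol barrier in electronic energy above the separated molecules at ωB97M-V/def2-TZVP//B3LYP-D3(BJ)/def2-SVP in the gas phase. For this height, the blind forecast of 48.0 kcal/mol for the barrier in electronic energy above the separated molecules at ωB97M-V/def2-TZVP//B3LYP-D3(BJ)/def2-SVP in the gas phase lies 15.3 kcal/mol under the calculated value.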